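The ring of four atoms in which the bonds change belongs to the saddle point of this step, and you can name its members from the labels of the reaction: `C[CH:9]([OH:7])[CH:6](O)[O:5]N>>C[CH:9]([O:5]N)[CH:6](O)[OH:7]`. The bonds that change in this step: two carbon-oxygen bonds form and two carbon-oxygen bonds break; the members of its class, steps that start from one molecule, drawn from two public data sets and recomputed here, share this pattern. In the steps of one class the same bonds change and the same ones share an atom; the members have at most 9 non-hydrogen atoms. Now read the reactant with me. What is it? A chain of three carbons, capped by a methyl group at one end and by C6 at the other. The middle carbon, C9, bears that methyl group, one hydrogen and the hydroxyl oxygen O7. C6 bears one hydrogen, a hydroxyl group of its own, and O5. And what sits on O5? A nitrogen with two hydrogens, which is an amino group. Which atoms make up the ring, then? C6, O7, C9 and O5. Which bonds change between them? C6-O5 breaks and C9-O7 breaks, while C6-O7 forms and C9-O5 forms. What is new in the product? C6 now bears two hydroxyl groups, O7 being one of them, and C9 bears O5 with its amino group in place of a hydroxyl group. B3LYP-D3(BJ)/def2-SVP, gas phase, for energies, geometries and harmonic frequencies alike; in this class one molecule passes through the saddle point, and both barriers count from the minimum at the reactant end of the path. Zero-point energy is what a molecule's vibrations keep at absolute zero; a barrier takes in its change from starting point to saddle point. For this step the calculation gives 79.7 kcal/mol in electronic energy and 76.2 kcal/mol with zero-point energy: its correction is -3.5 kcal/mol. Over 127 counted steps of the class: a median correction of -3.4 kcal/mol, -4.2 kcal/mol to -2.8 kcal/mol for four in five; this step's correction lies inside that range. A margin of 0.8 kcal/mol around the electronic barrier less 3.4 kcal/mol took in at least four in five of these steps: keep it for a further step. Applied here the rule yields 76.3 kcal/mol, the calculation 76.2 kcal/mol; that leaves 0.1 kcal/mol, which is inside the margin.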